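Here is the step, `[H]/N=[CH:4]/[O:6]/[C:2](O)=[CH:8]\C>>[H]/N=[CH:4]/[CH:8](C)[C:2](O)=[O:6]`: how high is its barrier, and what does its transition state look like?

Let us begin with what the forecaster could see, and what it could not. It had the two structures, the bonds that change, the level, the medium and the question; it had no number of the calculation. So let us read the drawing first. On the left, C4 carries the imine nitrogen and is bonded to O6. O6 is bonded to C2, C2 carries a hydroxyl group and a double bond to C8, and C8 carries a methyl group. On the right, C4 is bonded to C8, and C2 holds a double bond to O6 beside its hydroxyl group. The nitrogen keeps its double bond to C4 and its hydrogen on both sides of the arrow, and the methyl group stays on C8. Four bonds are involved. The C8-C4 bond forms and the C4-O6 bond breaks, while C2-O6 rises to a double bond and C8-C2 drops to a single bond. C4, O6, C2 and C8 are the four atoms of the ring at the transition state, so C4 moves from O6 to C8 across that ring.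

From these structures the forecaster reasoned that a shift across four atoms could not run as an ordinary pericyclic process at low cost. It reasoned that the lone pair and pi system of the imine nitrogen should take part. The forecaster pictured the electron pair of the breaking carbon-oxygen bond sliding into the enol pi bond, and it pictured that pi bond reaching out to C4. The forecaster expected the hydroxyl group on C2 to enrich the enol and make C8 a good nucleophilic partner. It expected C4 to be electrophilic because the nitrogen would pull electron density from it. The forecaster judged that these two effects would lower the cost of the arrangement somewhat. The forecaster still argued that the breaking and forming bonds would have to be long and stretched at the same time, and that this would carry a price in the barrier. It guessed a value for that barrier, and it guessed one for each of the two changing bonds. The forecaster expected the carbon-oxygen bond to be clearly stretched at the transition state, and it expected the new carbon-carbon bond to be still long. The forecaster concluded that the two partial bonds would be about equally developed, and that the transition state would be central.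

Now to the calculation. What kind of point stands at the top of this path? The saddle point has a single imaginary frequency of 717i cm-1, and the path runs in one stage. For the energies, what follows is electronic energy at ωB97M-V/def2-TZVP on geometries from B3LYP-D3(BJ)/def2-SVP in the gas phase wherever nothing else is named, with each barrier counted from the minimum at the reactant end of the path. How high is the climb? With the saddle point and the minima on both sides kept as optimised at B3LYP-D3(BJ)/def2-SVP, the barrier in electronic energy above the minimum at the reactant end of the path in the gas phase comes to 59.7 kcal/mol at B3LYP-D3(BJ)/def2-SVP, 58.5 kcal/mol at M06-2X/def2-TZVP and 57.3 kcal/mol at ωB97M-V/def2-TZVP. The blind forecast of 38.0 kcal/mol for the barrier in electronic energy above the minimum at the reactant end of the path at ωB97M-V/def2-TZVP//B3LYP-D3(BJ)/def2-SVP in the gas phase came out 19.3 kcal/mol too low. Next comes a -23.6 kcal/mol reaction energy in electronic energy between the minima at the two ends of the path at ωB97M-V/def2-TZVP//B3LYP-D3(BJ)/def2-SVP in the gas phase.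

How long are the two changing bonds? The path opens with a C4-O6 distance of 1.33 Å at the reactant end of the path. The saddle point has a C4-O6 distance of 1.85 Å at the transition state. The forecast of 1.95 Å for C4-O6 came out 0.10 Å too long, which counts as a hit. For the forming bond, the saddle point has a C8-C4 distance of 2.21 Å. The forecast of 2.15 Å for C8-C4 came out 0.06 Å too short, which counts as a hit. The path ends with a C8-C4 distance of 1.51 Å at the product end of the path.

For the finer detail, the charges are IAO charges and the bond orders are of Wiberg's kind, in the IAO basis, at B3LYP-D3(BJ)/def2-SVP. At the saddle point the two bonds of the shift carry a bond order of 0.29 for C8-C4 at the transition state and a bond order of 0.38 for C4-O6. The other two bonds of the ring carry a bond order of 1.21 for C2-O6 and a bond order of 1.28 for C8-C2. The charge on O6 is worth following: the atom holds -0.30 e on O6 at the reactant end of the path and then -0.51 e on O6 at the transition state.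

How far has each bond come? C8-C4 has made 28% of its change in bond order, and C4-O6 has made 66% of its change in bond order. By this measure, the two partial bonds are less evenly developed than the forecaster expected. Look next at the motion over the saddle point. C8-C4 makes up 30% of the stretching of the two forming and breaking bonds in the imaginary mode, and C4-O6 makes up 70% of the stretching of the two forming and breaking bonds in the imaginary mode. At the transition state, C4-O6 is further along than C8-C4. The two forming and breaking bonds have made 47% of their change in bond order on average at the transition state. The blind forecast that the transition state would be central holds: the saddle point is central.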